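Start with what the drawing shows: `Brc1ccc([C:2]#[N+:3][CH2-:4])cc1.CCN(C)[C:8]#[N:1]>>CCN(C)[C:8]1=[N:1][CH2:4][N:3]=[C:2]1c1ccc(Br)cc1`. Partner A is `[CH2-:4][N+:3]#[C:2]c1ccc(Br)cc1`, which bears C2, N3 and C4, and partner B is `CCN(C)[C:8]#[N:1]`, which bears N1 and C8. C2 carries a bromophenyl ring, while C4 is a bare methylene end with hydrogens alone on it. N3 stands between C2 and C4 and bears no group of its own. On the other molecule, C8 carries an amino nitrogen with an ethyl and a methyl group, and N1 carries no substituent at all. The step drawn here, read from left to right, is a 1,3-dipolar cycloaddition of a nitrile ylide to a cyano group.

Two bonds form, C2-C8 and C4-N1, and no atom leaves either partner. The product holds a five-membered ring, with the bromophenyl ring and the amino group on neighbouring ring carbons.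

What has to be known? Do the new bonds arise in a single stage, or in two? How far apart are the closing atoms at the saddle point, and where does that point lie between the two ends of the path? What does the climb cost?

As for the path, along the path the bonds change in one stage. The saddle point has lengths of 2.20 Å for C2-C8 and 2.49 Å for C4-N1 at the transition state, set against a C2-C8 distance of 1.51 Å at the product end of the path and a C4-N1 distance of 1.44 Å.

A distance alone leaves open how much of each bond exists. Charges are IAO charges and bond orders are Wiberg bond orders in the IAO basis, at B3LYP-D3(BJ)/def2-SVP. The calculation finds a bond order of 0.30 for C2-C8 at the transition state and a bond order of 0.20 for C4-N1. What of the bonds already present? The optimised structure has a bond order of 2.49 for C8-N1 and a bond order of 1.57 for C4-N3. How far has the pair of forming bonds come? The two forming bonds have made 24% of their change in bond order on average, and the structure has a synchronicity of 0.77 at the transition state. This is an early transition state.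

Does the methylene end change its charge on the way there? The path starts from C4 with a charge of -0.26 e at the reactant end of the path and arrives at C4 with a charge of -0.14 e at the transition state. Which pairing of frontier orbitals has the narrower gap? The gap from the HOMO of partner A to the LUMO of partner B at B3LYP-D3(BJ)/def2-SVP, 6.6 eV, is larger than the gap from the HOMO of partner B to the LUMO of partner A at B3LYP-D3(BJ)/def2-SVP, 4.8 eV.

What does it cost to bend each partner into shape? The level is ωB97M-V/def2-TZVP//B3LYP-D3(BJ)/def2-SVP in the gas phase, the energies are given in electronic energy and a barrier is counted from the complex of the two partners, unless something else is named. The electronic distortion energy of partner A at B3LYP-D3(BJ)/def2-SVP in the gas phase, 11.6 kcal/mol, and that of partner B, 12.1 kcal/mol, are about the same.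

How high is the climb from the complex? The path has a 16.2 kcal/mol barrier in electronic energy above the complex of the two partners at ωB97M-V/def2-TZVP//B3LYP-D3(BJ)/def2-SVP in the gas phase. And where does the step end? It closes with a -63.0 kcal/mol reaction energy in electronic energy between the minima at the two ends of the path at ωB97M-V/def2-TZVP//B3LYP-D3(BJ)/def2-SVP in the gas phase.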